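`C[Se@@:5](=[O:4])[CH2:2]/[CH:6]=[CH:3]/c1ccoc1`

Which bonds change in this allylic selenoxide, and how does its barrier compare across two calculations and with the steps of its class? As drawn, Se5 bears a methyl group, the doubly bonded oxygen O4 and the methylene carbon C2; C2 is joined to C6, C6 is double-bonded to C3, and C3 bears a furan ring through the ring carbon two bonds from the ring oxygen: `C[Se@@:5](=[O:4])[CH2:2]/[CH:6]=[CH:3]/c1ccoc1>>C[Se:5][O:4][C@@H:3](c1ccoc1)[CH:6]=[CH2:2]`. As drawn, from left to right, this step is a [2,3]-sigmatropic rearrangement of an allylic sulfoxide or selenoxide (the Mislow-Evans type).

Se5 is a stereocentre in the reactant, and C2 and the furan ring stand trans across the double bond between C3 and C6. Neither side carries a formal charge, and the two structures are isomers. The furan ring and the methyl group are drawn the same on both sides and hold none of the bonds that change.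

The reacting atoms are C2, C6, C3, O4 and Se5. C3-O4 forms, joining the furan-bearing alkene carbon to the oxygen on selenium. C2-Se5 breaks, and the methylene carbon is lost from selenium. C6-C2 rises to a double bond. C3-C6 drops to a single bond, and Se5-O4 drops to a single bond. At the saddle point these reacting atoms form a ring of five atoms.

In the product, C3 is a stereocentre bearing hydrogen, the furan ring, O4 and a vinyl group built from C6 and C2, with C2 as its methylene end. O4 links C3 to Se5, and Se5 bears O4 and the methyl group as its two substituents.

Gas phase, electronic energies, barriers from the reactant at its lowest located minimum; the geometries come from B3LYP-D3(BJ)/def2-SVP. From B3LYP/def2-SVP to B3LYP-D3(BJ)/def2-SVP this step's barrier goes from 9.6 kcal/mol to 8.5 kcal/mol: by -1.1 kcal/mol. Of its class 63 steps are computed alike: for them that move has a median of -0.8 kcal/mol, and eight of ten lie between -1.4 kcal/mol and 0.0 kcal/mol: this step lies inside that span. What to allow for on a next step of this class computed alike: 0.8 kcal/mol around the barrier at B3LYP/def2-SVP with the class's median added, as in eight of ten or more of these steps. This step's own sum, 8.8 kcal/mol, misses its barrier at B3LYP-D3(BJ)/def2-SVP by 0.3 kcal/mol: within the allowance; with nothing added the two barriers lie 1.1 kcal/mol apart; this step is itself among the 63 steps counted.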